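`COC(=O)[N:6]=[N+:4]=[N-:1].C/[CH:8]=[CH:5]/C>>COC(=O)[N:6]1[N:4]=[N:1][C@H:5](C)[C@H:8]1C`

`COC(=O)[N:6]=[N+:4]=[N-:1].C/[CH:5]=[CH:8]/CO>>COC(=O)[N:6]1[N:4]=[N:1][C@@H:5](C)[C@@H:8]1CO`

Read from left to right, both reactions drawn here are of one class: each is a 1,3-dipolar cycloaddition of an azide to an alkene.

Same in both: the azide, a chain of three nitrogens N6, N4, N1, with N6 bonded to the carbonyl carbon of a methyl ester. Also the same: the alkene, drawn trans, a double bond C8-C5 with a methyl group on C5. Two bonds form, N6-C8 and N1-C5, one at each end of the azide chain and one at each alkene carbon. N6-N4 drops to a single bond. C8-C5 drops to a single bond. Nothing leaves: every atom of both molecules stands in the product.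

The one change is the group on C8. The methyl member has a methyl group there, the hydroxymethyl member a hydroxymethyl group. This group stands directly on a reacting atom, the carbon that takes the new bond to N6, and its oxygen lies two bonds from C8. The hydroxyl takes part in neither new bond.

Each product is a five-membered ring of N6, N4, N1, C5 and C8, three nitrogens in a row and two carbons, with a double bond drawn at N4-N1. The ester stays on N6, the methyl group on C5, and the varied group on C8.

The level and the medium stay the same throughout: B3LYP-D3(BJ)/def2-SVP, in the gas phase; the zero of both barriers is the separated molecules; a gap is called only where it is larger than 1.0 kcal/mol; no structure is optimised anew for the other kind of energy: geometries and harmonic frequencies are those of B3LYP-D3(BJ)/def2-SVP; a zero-point-corrected energy holds the electronic energy and the zero-point energy of the harmonic vibrations.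

For the methyl member the barrier in electronic energy is 13.4 kcal/mol, for the hydroxymethyl member it is 8.6 kcal/mol; between the two lies a gap of 4.8 kcal/mol, the hydroxymethyl member being the lower.

In the zero-point-corrected energy the barrier is 14.4 kcal/mol for the methyl member and 9.7 kcal/mol for the hydroxymethyl member; the hydroxymethyl member's is the lower by 4.7 kcal/mol.

The barriers move by +1.0 kcal/mol for the methyl member and by +1.1 kcal/mol for the hydroxymethyl member between electronic energy and the zero-point-corrected energy; the gap, the hydroxymethyl member's barrier less the methyl member's, goes from -4.8 kcal/mol to -4.7 kcal/mol: a move of 0.1 kcal/mol.

For the 837 pairs counted in this class, which 758 reactions make up, by size, the median move is 1.2 kcal/mol for a barrier and 0.1 kcal/mol for a gap, and eight gaps of ten move by 0.2 kcal/mol or less; the order that is called in electronic energy, in 487 pairs, stands in the zero-point-corrected energy in 466, is turned round in none and is too close to call in 21; this pair is one of those counted.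

Where a further pair of the class comes in, the gap in the zero-point-corrected energy is estimated as the gap in electronic energy, plus or minus 0.2 kcal/mol in eight cases of ten; the barriers themselves move at least twice as far: 1.2 kcal/mol in the median against 0.1 kcal/mol; the 0.2 kcal/mol comes from the spread of the gaps' moves and says nothing of the error of the harmonic treatment.

For this pair the gap's move is 0.1 kcal/mol: within the 0.2 kcal/mol that covers eight cases of ten; the order of the two holds, with the hydroxymethyl member the lower in electronic energy as in the zero-point-corrected energy.

How often such an estimate holds was counted on some computed cases of the class; for further cases it may hold less often.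

Outside that comparison, on the same geometries, the more reliable ωB97M-V/def2-TZVP gives electronic barriers of 20.7 kcal/mol for the methyl member and 16.9 kcal/mol for the hydroxymethyl member.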